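`CC(C)C[C:1](=[O:10])[CH:7]=[C:9]=[O:8].[CH2:3]=[O:5]`

Take the bonds O10-C3 and C9-O5, absent on the left of `CC(C)C[C:1](=[O:10])[CH:7]=[C:9]=[O:8].[CH2:3]=[O:5]>>CC(C)C[C:1]1=[CH:7][C:9](=[O:8])[O:5][CH2:3][O:10]1` and present on the right. The step drawn here, read from left to right, is a [4+2] cycloaddition of an alpha-oxoketene with a carbonyl compound to a 1,3-dioxin-4-one. What are the molecules, then? On the left you have `CC(C)C[C:1](=[O:10])[CH:7]=[C:9]=[O:8]`, the alpha-oxoketene, an open chain whose ketone carbon C1 is double-bonded to O10 and whose ketene carbon is C9. Its partner is `[CH2:3]=[O:5]`, formaldehyde, with C3 double-bonded to O5. On the right you have a single molecule, `CC(C)C[C:1]1=[CH:7][C:9](=[O:8])[O:5][CH2:3][O:10]1`, built on a six-membered ring. Which bonds are new? O10-C3 joins the ketone oxygen of the chain to the formaldehyde carbon, and C9-O5 joins the ketene carbon to the formaldehyde oxygen. And which bonds are gone? You will find no pair of atoms that comes apart; what you lose are double bonds, in three places. O10-C1 drops to a single bond, C3-O5 drops to a single bond, and C7-C9 drops to a single bond. Meanwhile C1-C7, drawn single in the alpha-oxoketene, rises to a double bond. What sits at the reacting atoms? C1 bears the isobutyl group, C7 one hydrogen, C3 two hydrogens, and C9 the carbonyl oxygen O8. A single level serves throughout, B3LYP-D3(BJ)/def2-SVP in the gas phase, for geometries and harmonic frequencies too; both reaction energies are differences between the separate, relaxed molecules of the two sides, product side less reactant side; the class is one in which two molecules become one. This step has an electronic reaction energy of -37.1 kcal/mol; with zero-point energy it stands at -30.3 kcal/mol: a correction of +6.8 kcal/mol. Every vibration keeps some energy even at absolute zero, its zero-point energy; where two molecules join, part of their translation and rotation turns into new vibrations, which add to the product side's zero-point energy. Whatever the class, over 22,029 computed steps in which two molecules become one, the largest with 28 non-hydrogen atoms, the middle one of the corrections is +4.5 kcal/mol; four in five stay between +3.4 kcal/mol and +5.6 kcal/mol; for a similar step of a class not counted here: add 4.5 kcal/mol to its electronic reaction energy; margin 1.1 kcal/mol. That count is mostly of cycloadditions, though, and a whole class of any kind can lie outside its margin. Set apart as this class, 473 counted steps show a median correction of +5.1 kcal/mol, with +4.4 kcal/mol to +6.4 kcal/mol for four in five; this step's own correction lies over that range. With the class known, add 5.1 kcal/mol to a further step's electronic reaction energy to get the one with zero-point energy, with a margin of 1.3 kcal/mol (how far that range reaches from its median); neither margin says how accurate a reaction energy is at this level: each measures the spread of the correction. Here the rule by the count of molecules yields -32.6 kcal/mol and the calculation -30.3 kcal/mol: a gap of 2.3 kcal/mol, outside that rule's margin of 1.1 kcal/mol. By the class's rule the estimate is -37.1 kcal/mol plus 5.1 kcal/mol, or -32.0 kcal/mol: a gap of 1.7 kcal/mol to the computed -30.3 kcal/mol, outside that rule's margin of 1.3 kcal/mol; here the class's rule comes nearer.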